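`CO[c:3]1[cH:9][cH:5]o[cH:4]1.C1CC1[CH:7]=[O:1]`

Two bonds have to be made, C5-C7 and C4-O1, and nothing in the drawn structures comes apart altogether: the other changes are changes of bond order. C9-C3 rises to a double bond, whereas C5-C9, C3-C4 and C7-O1 each drop to a single bond. These atoms come from two molecules. One is `CO[c:3]1[cH:9][cH:5]o[cH:4]1`, a five-membered furan ring whose oxygen stands between C4 and C5, the two carbons that take up the new bonds. Each of those two carries one hydrogen, as does C9, and C3 carries a methoxy group. C3 is thus the direct neighbour of C4, and C9 lies between C3 and C5. The other molecule is `C1CC1[CH:7]=[O:1]`, an aldehyde in which C7 holds O1 by a double bond, along with one hydrogen and a cyclopropane ring. O1 goes to C4 and C7 goes to C5, so the aldehyde unit bridges the two carbons flanking the furan oxygen. At the transition state the reacting atoms form a ring of six atoms, C3, C4, O1, C7, C5 and C9, and the approach is exo. The product is `CO[C:3]1=[CH:9][C@H:5]2O[C@@H:4]1[O:1][C@@H:7]2C1CC1`, a bicycle of seven ring atoms. C4 and C5 are its bridgeheads, joined by three bridges: the furan oxygen alone, the pair C3 and C9, and the pair O1 and C7. The methoxy group stays on C3, now doubly bonded to C9. The cyclopropane ring stays intact on C7, which is bonded to C5 and O1 and keeps its hydrogen. C4 ends up bonded to two oxygen atoms, the furan oxygen and O1, and C4, C5 and C7 are drawn as stereocentres.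

32 reactions that we have computed ourselves make up a card of this reaction's class: each, as drawn, a hetero-Diels-Alder reaction of a diene with a heterodienophile, each with a path that joins its two ends; all of them are computed here along the path that takes the exo approach, and pair a furan with an aliphatic aldehyde. At ωB97M-V/def2-TZVP//B3LYP-D3(BJ)/def2-SVP in the gas phase, all energies are electronic; a barrier counts from the separated molecules. From 15.7 kcal/mol to 29.3 kcal/mol run the middle eight tenths of the card's barriers; the median of all is 26.4 kcal/mol. With each member left out in turn, the median of the others misses its barrier by 4.7 kcal/mol on the mean and comes within two kcal/mol for 38% of them. Left out in its turn, this reaction is given 26.3 kcal/mol. Computed for this reaction itself, the barrier is 28.0 kcal/mol. That lies inside the span of the card's middle eight tenths. The estimate missed by 1.7 kcal/mol, too low; that is smaller than the card's mean error of 4.7 kcal/mol. At the saddle point, for C5-C7 eight of ten of the card's reactions have 1.82 Å to 1.96 Å, the card estimates 1.87 Å, and the calculation gives 1.86 Å; for C4-O1 eight of ten of the card's reactions have 1.90 Å to 2.10 Å, the card estimates 2.01 Å, and the calculation gives 2.01 Å. The saddle point is central, judged by how far the bond changes have come.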